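`O=[C:9]=[CH:5]F.C1CC1[CH:7]=[O:2]>>O=[C:9]1[C@H:5](F)[C@@H:7](C2CC2)[O:2]1`

`O=[C:9]=[CH:5]F.C[CH:7]=[O:2]>>C[C@@H:7]1[C@@H:5](F)[C:9](=O)[O:2]1`

One class holds both reactions shown: taken from left to right as drawn, either one is a [2+2] cycloaddition of a ketene with a carbonyl compound to a beta-lactone.

The single change between the two is the group on C7: a cyclopropyl ring in the cyclopropyl member, a methyl group in the methyl member. The left-hand side of each reaction holds two separate molecules: the ketene, with C9 doubly bonded to C5 and fluorine on C5, and an aldehyde whose carbonyl is C7 doubly bonded to O2. The right-hand side holds one molecule, a four-membered ring of C5, C7, O2 and C9. This ring has two bonds that the left-hand side lacks: C5-C7 and C9-O2, the same pair in both members. C5-C9 drops to a single bond, and C7-O2 drops to a single bond; no bond breaks outright. On the left-hand side the changed group sits directly on the carbonyl carbon C7. On the right-hand side it sits on C7 again, now a ring atom bonded to C5 and O2.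

Neither kind of energy has structures of its own: structures and harmonic frequencies are those of B3LYP-D3(BJ)/def2-SVP; the level B3LYP-D3(BJ)/def2-SVP and the gas phase are common to the four reaction energies; a difference of 1.0 kcal/mol or less is too close to call; above that, the lower reaction energy is the more negative or less positive one; one definition serves both members: right-hand side less left-hand side, taken between the separate, relaxed molecules of the two sides; each free energy is that of ideal gases at 1 atm and 298.15 K; a product that is one molecule has less free motion than the two reactants had, and only the free energy counts that loss of entropy.

For the reaction energy in electronic energy the calculation returns -41.4 kcal/mol for the cyclopropyl member and -44.1 kcal/mol for the methyl member, so that the methyl member lies 2.7 kcal/mol lower.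

In free energy the reaction energy of the cyclopropyl member is -23.7 kcal/mol and that of the methyl member -26.1 kcal/mol; the methyl member's reaction energy is the lower of the two, by 2.4 kcal/mol.

The difference, the methyl member's reaction energy less the cyclopropyl member's, is what a formal exchange would cost or give: the methyl member's reaction forwards together with the cyclopropyl member's backwards.

As the kind of energy changes, the cyclopropyl member's reaction energy shifts by +17.7 kcal/mol, the methyl member's by +18.0 kcal/mol; the difference reads -2.7 kcal/mol in electronic energy and -2.4 kcal/mol in free energy and so changes by 0.3 kcal/mol.

The count for this class covers 461 pairs built from 357 reactions: the median shift of a reaction energy is 18.1 kcal/mol in size, the median change of a difference 0.3 kcal/mol; eight in ten differences change by 0.7 kcal/mol or less; of 393 pairs with a lower member in electronic energy, that member is still the lower in free energy in 378, the other one in none, and the call is too close in 15; that count includes this pair.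

On a further pair from this class, estimate the difference in free energy by the one in electronic energy; eight times out of ten the two lie within 0.7 kcal/mol; the ranking is kept in 378 of 393 ranked pairs; one reaction energy alone shifts by 18.1 kcal/mol in the median, at least double the 0.3 kcal/mol of a difference; the accuracy of the harmonic treatment is not what these counts test.

In this pair the difference changes by 0.3 kcal/mol, within the rule's 0.7 kcal/mol; the methyl member stays the lower member, in electronic energy and in free energy.

How often such an estimate holds was counted on some computed cases of the class; for further cases it may hold less often.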